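Begin with what is drawn: `CC(C)OC(/[CH:2]=[CH:5]/C=C/C)=O.C1[CH:6]=[CH:9][CH:4]=[CH:1]1.N(C1CCCCC1)C(Nc1cc(C(F)(F)F)cc(C(F)(F)F)c1)=S>>CC(C)OC(=O)[C@H:2]1[C@H:6]2C[C@@H:1]([C@@H:5]1/C=C/C)[CH:4]=[CH:9]2.FC(F)(c1cc(C(F)(F)F)cc(c1)NC(=S)NC1CCCCC1)F`. The substrate has a double bond between C5 and C2, with the ester group on C2 and a propenyl group on C5. The cyclopentadiene has double bonds C1-C4 and C9-C6, joined through C4-C9, and a methylene group links C1 and C6. The aryl cyclohexyl thiourea stands unchanged on both sides of the arrow. In the product, C5-C1 and C2-C6 are new bonds, C4-C9 becomes double, and C5-C2, C1-C4 and C9-C6 each drop to a single bond. Read left to right, the step is a Diels-Alder reaction of an unsaturated carbonyl compound with a thiourea beside it.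

What has to be known, then? Two things: how long the two new bonds are at the saddle point, and how high the barrier stands. The forecaster had the drawings, the changing bonds, the method and the questions, and no number. The forecaster reasoned that the ester group would polarize the C5-C2 double bond and make C5 the electrophilic end. It expected C5-C1 to be the shorter of the two new bonds at the saddle point. The forecaster thought the thiourea would bind at the ester carbonyl oxygen and widen that difference. It reasoned that conjugation with the propenyl group should work the other way and bring the two lengths closer. For the barrier, the forecaster judged from a simple acrylate reacting with cyclopentadiene. It argued that substitution at C5 and the lost conjugation should raise that barrier, and that the thiourea should lower it by a comparable or slightly smaller amount. A neural network potential named OrbMol v2 gave the energies and structures. The potential aims to copy ωB97M-V/def2-TZVPD. A small network trained on similar steps at the potential's target DFT level corrected both geometries and energies.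

How long, then, is C5-C1 in the transition structure? The computed structure shows C5-C1 at 2.12 Å at the saddle. The forecast of 2.12 Å for C5-C1 is exactly the calculated value. And its partner? The same structure has C2-C6 of length 2.28 Å at the transition state. On this second bond, the guess of 2.42 Å for C2-C6 is 0.14 Å longer than the calculated value. Side by side, C5-C1 at the saddle point, 2.12 Å, is shorter than C2-C6, 2.28 Å. For scale, the product has a C5-C1 distance of 1.57 Å at the path's end and C2-C6 measuring 1.57 Å at the path's product end.

Lengths are one measure; a second is the bond order, and here Wiberg bond orders stem from GFN2-xTB. The two new bonds carry a C5-C1 bond order of 0.36 in the transition structure and a C2-C6 bond order of 0.27. The substrate contributes a C5-C2 bond order of 1.39. The cyclopentadiene has a C1-C4 bond order of 1.43, a C4-C9 bond order of 1.41 and a C9-C6 bond order of 1.48.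

The energies remain to be asked about. Here the zero is the minimum at the start of the path, in gas-phase electronic energy; at the start of the path the molecules lie together as a single complex. What is the balance of the step? The calculation records a reaction energy of -14.7 kcal/mol from start to end of the path, where the products stay together as one complex. And how high is the transition state? The step faces a barrier that comes to 24.7 kcal/mol. The blind guess of 19.0 kcal/mol for the barrier lies 5.7 kcal/mol under the calculated value. A single arrangement and conformer of the partners was followed, and a lower one is not ruled out. Not drawn is a hydrogen bond at all three points, from a hydrogen on nitrogen of the aryl cyclohexyl thiourea to a carbonyl oxygen. The drawing leaves out a hydrogen bond from another hydrogen on nitrogen of the aryl cyclohexyl thiourea to a carbonyl oxygen, present at all three points. The carbonyl group on the alkene lies away from the diene (exo), and the other approach is not told here.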